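In the sulfide `COC(=O)CC[S:9]C`, S9 is bonded to two carbons: that of a methyl group and a methylene carbon. This methylene carbon starts a chain of two methylene carbons that ends in a methyl ester group, and the carbonyl carbon of that ester is the third carbon along the chain from S9. In the bromide `N#C[CH2:6][Br:1]`, C6 is a methylene carbon bonded to Br1 and to the carbon of a cyano group, so the cyano group stands directly on the reacting carbon. Each molecule is neutral as drawn. With labels on the reacting atoms, the reaction is `COC(=O)CC[S:9]C.N#C[CH2:6][Br:1]>>COC(=O)CC[S@+:9](C)[CH2:6]C#N.[Br-:1]`. As drawn, from left to right, this step is a bimolecular alkylation of a sulfide by an alkyl halide to a sulfonium salt.

Two bonds change in the drawing: S9-C6 forms and C6-Br1 breaks. Neither the ester group nor the cyano group has a bond that changes. On the right-hand side, S9 bears three carbon groups, namely the methyl group, the chain with the ester and the cyanomethyl group built on C6, and it carries a formal positive charge. The configuration at S9 is drawn as defined. Br1 stands alone as bromide with a formal negative charge, so a neutral pair of molecules gives a pair of ions.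

For the account of this step, what follows is electronic energy at B3LYP-D3(BJ)/ma-def2-SVP (with p functions on hydrogen) in a conductor-like polarizable continuum model of acetonitrile wherever nothing else is named, with each barrier counted from the complex of the two partners; the geometries were optimised in that medium too. The bond orders are of Wiberg's kind, in the IAO basis and the charges are IAO charges. Along the path the bonds change in one stage.

Where does the transition state lie on the path? The transition state comes at 49% of the stretch of the path in which the bonds change. How much of the change in bond order has taken place at that saddle point? The two forming and breaking bonds have made 48% of their change in bond order at the transition state, on average: by that measure (under 40% early, over 60% late) it is central; where it lies on the way, in per cent of the stretch, is another measure. What are the lengths and bond orders of S9-C6 and C6-Br1 at the transition state? At 49% of the stretch of the path in which the bonds change the electronic energy at B3LYP-D3(BJ)/ma-def2-SVP (with p functions on hydrogen) in a conductor-like polarizable continuum model of acetonitrile is 13.6 kcal/mol above the complex of the two partners, with S9-C6 at 2.46 Å (bond order 0.39), C6-Br1 at 2.52 Å (0.43). How high does the saddle point stand? The calculation gives a barrier of 13.6 kcal/mol in electronic energy above the complex of the two partners at B3LYP-D3(BJ)/ma-def2-SVP (with p functions on hydrogen) in a conductor-like polarizable continuum model of acetonitrile. Beside it stands a barrier of 21.5 kcal/mol in electronic energy above the complex of the two partners at ωB97M-V/def2-TZVP//B3LYP-D3(BJ)/ma-def2-SVP (with p functions on hydrogen) in a conductor-like polarizable continuum model of acetonitrile.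

The next atom to look at is again C6, with its links to S9 and Br1: at 74% of the stretch of the path in which the bonds change the electronic energy at B3LYP-D3(BJ)/ma-def2-SVP (with p functions on hydrogen) in a conductor-like polarizable continuum model of acetonitrile is 8.6 kcal/mol above the complex of the two partners, with S9-C6 at 2.18 Å (bond order 0.69), C6-Br1 at 2.76 Å (0.17). At 74% of that stretch the path is not yet at its end: the energy there lies 15.6 kcal/mol above the minimum at the product end of the path. Computed, the step has a reaction energy of -7.0 kcal/mol in electronic energy between the minima at the two ends of the path at B3LYP-D3(BJ)/ma-def2-SVP (with p functions on hydrogen) in a conductor-like polarizable continuum model of acetonitrile.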